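Two bonds have to change in `c1(C)cc(C)cc(-c2cc3c(ccc(c3)/C(N)=N\[H])[nH]2)[c:7]1[O-:2].[CH3:1][Cl:4]>>Cc1cc(cc([c:7]1[O:2][CH3:1])-c1cc2c(ccc(c2)/C(=N\[H])N)[nH]1)C.[Cl-:4]`: O2-C1 forms and C1-Cl4 breaks. As drawn, the step is an SN2 attack on an alkyl halide by an aryloxide. On the left O2 carries the negative charge and is bonded to the ring carbon C7, and C1 is the methyl carbon that bears Cl4. On the right O2 is bonded to both C7 and C1, and Cl4 stands alone as chloride.

A sceptic asks what "the barrier" of this step means before trusting any figure. One saddle point stands between the two sides, yet a figure for its height is empty until two things are known. Which kind of energy is meant? And from what is the height counted?

Let one convention stand before any figure: the scale is gas-phase electronic energy, from the separate molecules, save where noted. OrbMol v2 (a neural network potential) yielded energies and coordinates. The calculation gives the step a barrier that comes to 11.8 kcal/mol in electronic energy above the isolated molecules. One initial conformer stands behind the barrier.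

That figure is one kind of energy among several. What becomes of it in free energy? In the treatment of low modes after Grimme, each vibration's entropy lies between that of a harmonic oscillator and that of a free rotor, the softer vibrations lying closer to the rotor, while zero-point energy and enthalpy stay harmonic. Free energy with that treatment gives the step a barrier that comes to 23.7 kcal/mol in free energy (298 K, 1 atm, low modes treated after Grimme) above the separate molecules. Put beside the electronic figure, free energy instead of electronic energy lifts the barrier measured from the separate molecules by 11.9 kcal/mol.

Now the second question: where does the count begin? The reactant side offers two zeros, the partners apart and the partners bound to one another. With the zero moved, this step shows a barrier that comes to 20.9 kcal/mol in electronic energy above the complex of both partners. Counting from the complex of both partners instead of the separated molecules adds 9.1 kcal/mol to the electronic barrier. In free energy, the same zero gives a barrier that comes to 22.5 kcal/mol in free energy above the partners' complex. The potential approximates ωB97M-V in def2-TZVPD.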